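The step as drawn is `C(=N[C@H]1C[C@@H]([N:1](Cc2ccc(-c3ccccc3)cc2)C)C1)=S.[CH3:3][Br:7]>>c1ccc(cc1)-c1ccc(C[N+:1](C)([CH3:3])[C@H]2C[C@H](C2)N=C=S)cc1.[Br-:7]`. N1 carries three carbon groups: a methyl group, a methylene joined to a biphenyl unit, and a carbon of a ring. That ring holds four carbon atoms, and a second ring carbon bears the isothiocyanate group. C3 carries three hydrogens and Br7. Between the two sides, N1-C3 forms and C3-Br7 breaks. In the product N1 has a formal positive charge and Br7 stands as bromide.

As drawn, the step is an SN2 attack on an alkyl halide by a tertiary amine.

How high is the barrier of this step? And is it one number, or several numbers for one saddle point?

First comes the setting: gas-phase electronic energy, with barriers counted from the separated molecules, except where stated. The origin of geometries and energies is OrbMol v2 (a neural network potential).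

In that setting, what does the saddle point cost? The computation yields a 23.5 kcal/mol barrier above the separate molecules, in electronic energy. The barrier belongs to one initial conformer.

What becomes of this figure when the kind of energy changes? In the treatment of low modes after Grimme, the entropy of each vibration lies between that of a harmonic oscillator and that of a free rotor, nearer the rotor the softer the vibration, while zero-point energy and enthalpy stay harmonic. With that treatment in place, free energy (298 K and 1 atm, low modes after Grimme) in place of electronic energy lifts the barrier measured from the separate molecules by 14.0 kcal/mol. The same saddle point now carries a 37.5 kcal/mol barrier above the isolated molecules, in free energy.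

And how high is the barrier from the other zero that two partners offer? Here the computed saddle point stands at a 26.4 kcal/mol barrier above the complex of both partners, in electronic energy. The electronic barrier is 2.9 kcal/mol higher from the complex of both partners than from the separated molecules. The free-energy counterpart on this zero is a 29.4 kcal/mol barrier above the complex of the two partners, in free energy. The potential mimics ωB97M-V with def2-TZVPD.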